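The forecaster thought the bare methylene carbon of the nitrone should be small and reactive. The step in question is `CC[N+:6](=[CH2:1])[O-:5].C[C:9](C1OCCO1)=[CH2:2]>>CC[N:6]1[CH2:1][CH2:2][C@@:9](C)(C2OCCO2)[O:5]1`. The step drawn here, read from left to right, is a 1,3-dipolar cycloaddition of a nitrone to an alkene. Partner A is `[CH2:1]=[N+:6]([O-:5])CC`, which bears C1, O5 and N6, and partner B is `[CH2:2]=[C:9](C)C1OCCO1`, which bears C2 and C9.

Several features can be read straight from the drawing. In partner A, N6 stands between C1 and O5 and carries an ethyl group; it bears the formal positive charge, O5 bears the formal negative charge, and C1 is doubly bonded to N6. In partner B, C2 is a methylene end doubly bonded to C9, and C9 carries a methyl group and a dioxolane ring. Two bonds form, C1-C2 and O5-C9, and they close a ring of five atoms that holds N6. C1-N6 and C2-C9 each drop to a single bond.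

The forecaster reasoned that C1-C2 would join two unencumbered carbons, so it should be the shorter forming bond at the saddle point. The forecaster expected O5-C9 to stay the longer because C9 would be shielded by the methyl group and the acetal ring. The forecaster assumed that the two neutral partners would have no strong push and pull between them. It reasoned that distortion toward the ring geometry and the loss of translational and rotational entropy would govern the barrier. The saddle point was expected to lie before the midpoint of the path, and the forecaster concluded that it would be early.

The calculation locates a saddle point with a single imaginary frequency of 387i cm-1. The path runs in one stage. The motion across that point divides between the two contacts: of the stretching of the two forming bonds in the imaginary mode, C1-C2 makes up 69%, and of the stretching of the two forming bonds in the imaginary mode, O5-C9 makes up 31%.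

The optimised structure has C1-C2 measuring 2.14 Å at the transition state. The forecast of 2.15 Å for C1-C2 proved 0.01 Å too long, which counts as a hit. At the oxygen end of the forming ring, the computed geometry has O5-C9 measuring 2.17 Å. The forecast of 2.40 Å for O5-C9 proved 0.23 Å too long. The finished ring has C1-C2 measuring 1.54 Å at the product end of the path and O5-C9 measuring 1.45 Å.

How far the bonds have come is a matter of bond orders, and the charges are IAO charges and the bond orders are of Wiberg's kind, in the IAO basis, at B3LYP-D3(BJ)/def2-SVP. The saddle point carries a bond order of 0.41 for C1-C2 at the transition state and a bond order of 0.30 for O5-C9. Among the bonds already present in the partners, the same structure has a bond order of 1.37 for C1-N6, a bond order of 1.50 for C2-C9 and a bond order of 1.22 for N6-O5. C1-C2 has made 42% of its change in bond order, and O5-C9 has made 32% of its change in bond order. The two forming bonds have made 37% of their change in bond order on average, with a synchronicity of 0.87 at the transition state. The blind forecast that the transition state would be early holds: the saddle point is early.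

The energies of the step rest on one convention: unless something else is named, an energy here is a free energy (low modes after Grimme, 1 M) at ωB97M-V/def2-TZVP on geometries from B3LYP-D3(BJ)/def2-SVP in the gas phase and a barrier is counted from the complex of the two partners. The cost of reshaping each molecule comes in two parts: the electronic distortion energy of partner B at B3LYP-D3(BJ)/def2-SVP in the gas phase, 10.1 kcal/mol, is smaller than that of partner A, 15.4 kcal/mol. Between the reshaped molecules the calculation finds an electronic interaction energy of -21.0 kcal/mol between the two distorted partners at the transition state at B3LYP-D3(BJ)/def2-SVP in the gas phase. Over the whole step, the path has a -26.2 kcal/mol reaction energy at ωB97M-V/def2-TZVP//B3LYP-D3(BJ)/def2-SVP in the gas phase, in free energy (low modes after Grimme, 1 M), between the minima at the two ends of the path. For the climb in free energy, on the geometries optimised at B3LYP-D3(BJ)/def2-SVP, the saddle point's and those of the minima on both sides, the barrier in free energy (low modes after Grimme, 1 M) above the complex of the two partners in the gas phase comes to 14.5 kcal/mol at B3LYP-D3(BJ)/def2-SVP, 18.0 kcal/mol at M06-2X/6-311+G(d,p), 15.2 kcal/mol at PBE0-D3(BJ)/def2-TZVP, 17.0 kcal/mol at ωB97X-D/def2-SVP and 18.2 kcal/mol at ωB97M-V/def2-TZVP. The blind forecast of 20.0 kcal/mol for the barrier in free energy (low modes after Grimme, 1 M) above the complex of the two partners at ωB97M-V/def2-TZVP//B3LYP-D3(BJ)/def2-SVP in the gas phase proved 1.8 kcal/mol too high, which counts as a hit.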